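Bonds to make and break in `[N-:9]=[N+:1]=[O:2].C/[CH:7]=[CH:3]/C1CCC1>>C[C@@H:7]1[O:2][N:1]=[N:9][C@H:3]1C1CCC1`: O2-C7 and N9-C3 form, while O2-N1 and C7-C3 each drop to a single bond. The step drawn here, read from left to right, is a 1,3-dipolar cycloaddition of nitrous oxide to an alkene. Nitrous oxide is the open chain N9, N1, O2, drawn with double bonds along it: N9 carries the formal negative charge, N1 the formal positive charge, and O2, at the other end, has no formal charge. The alkene has C7 and C3 as its two double-bond carbons, with its two substituents drawn trans. C7 carries a methyl group and one hydrogen. C3 carries a cyclobutyl group, joined through one of its ring carbons, and one hydrogen. New in the product is a ring of five atoms, O2, N1, N9, C3 and C7, and the formal charges are gone. C7 now bears O2 beside its methyl group and hydrogen, C3 bears N9 beside its cyclobutyl group and hydrogen, and both carbons are drawn as stereocentres. Both barriers are electronic energies in the gas phase, counted from the separated molecules, on geometries from B3LYP-D3(BJ)/def2-SVP. Between B3LYP-D3(BJ)/def2-SVP and ωB97M-V/def2-TZVP this step's barrier moves by +5.4 kcal/mol: from 22.5 kcal/mol to 27.9 kcal/mol. In its class 284 steps are computed alike, median move +5.4 kcal/mol; between +4.5 kcal/mol and +6.1 kcal/mol fall eight of ten moves: this step lies inside that span. On a next step computed alike the B3LYP-D3(BJ)/def2-SVP barrier and the class's median together estimate the barrier that ωB97M-V/def2-TZVP would give, allowance 0.9 kcal/mol: of the steps counted, eight of ten or more bear that out. If nothing is added, this step's barrier at B3LYP-D3(BJ)/def2-SVP is 5.4 kcal/mol off the one at ωB97M-V/def2-TZVP; once the median is added the distance is 0.0 kcal/mol (the sum: 27.9 kcal/mol): within the allowance. This step belongs to the 284 steps counted.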